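`CC(C)[C:3]#[N+:5][O-:1].COC[C:9]#[CH:4]`

The one position that varies in this series is the group on C3, and five groups are tried there: isopropyl, cyclopropyl, trifluoromethyl, 2-fluorophenyl and ethyl. What has to be known at the outset is what stays the same. Take the isopropyl member as drawn: `CC(C)[C:3]#[N+:5][O-:1].COC[C:9]#[CH:4]>>COC[c:9]1[c:3](C(C)C)[n:5][o:1][cH:4]1`. Each member pairs its own partner, such as `[O-:1][N+:5]#[C:3]C(F)(F)F` or `[O-:1][N+:5]#[C:3]c1ccccc1F`, with the same alkyne, `[CH:4]#[C:9]COC`. Two bonds form, C3-C9 and O1-C4, and the reacting atoms form a ring of five atoms at the transition state. The product ring holds C3, N5, O1, C4 and C9 in every member, with the methoxymethyl group on C9 and a hydrogen on C4.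

Where, then, does a member differ? The change sits on C3 itself, an atom of one of the two new bonds, while C9 and C4 carry the same substituents throughout. Every group reaches C3 through a carbon atom. Ethyl, isopropyl and cyclopropyl hold carbon and hydrogen alone, and cyclopropyl closes a ring of three carbons. Trifluoromethyl and 2-fluorophenyl hold fluorine: three fluorines on the carbon bound to C3 in the one, a single fluorine on the ring carbon next to the point of attachment in the other.

Does any of this show in the height of the barrier? A convention has to come with the answer: read every energy as electronic energy at ωB97M-V/def2-TZVP on geometries from B3LYP-D3(BJ)/def2-SVP in the gas phase unless the sentence names something else, and every barrier as measured from the separated molecules. The barriers then stand, in rising order of the barrier in electronic energy above the separated molecules at ωB97M-V/def2-TZVP//B3LYP-D3(BJ)/def2-SVP in the gas phase: the trifluoromethyl member, 12.7 kcal/mol, and the isopropyl member, 13.0 kcal/mol, and the 2-fluorophenyl member, 13.4 kcal/mol, and the cyclopropyl member, 13.7 kcal/mol, and the ethyl member, 13.7 kcal/mol, about the same. How wide is that spread? The series covers a range of 1.0 kcal/mol between the lowest and the highest value of the barrier in electronic energy above the separated molecules at ωB97M-V/def2-TZVP//B3LYP-D3(BJ)/def2-SVP in the gas phase in the series. The method used for the geometries gives a range of 1.8 kcal/mol between the lowest and the highest value of the barrier in electronic energy above the separated molecules at B3LYP-D3(BJ)/def2-SVP in the gas phase in the series.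

A spread alone names no companion, so each candidate needs its own check. Does the reaction energy change from member to member along with the barrier? In the calculation, in rising order of the reaction energy in electronic energy between the separate, relaxed molecules of the two sides at ωB97M-V/def2-TZVP//B3LYP-D3(BJ)/def2-SVP in the gas phase: the trifluoromethyl member, -91.3 kcal/mol; the cyclopropyl member, -85.3 kcal/mol, and the 2-fluorophenyl member, -84.8 kcal/mol, and the ethyl member, -84.5 kcal/mol, and the isopropyl member, -84.4 kcal/mol, about the same.

And the geometry at the saddle point? Start with the new bond at C9. In rising order of the length of C3-C9 at the transition state: the ethyl member, 2.24 Å, and the trifluoromethyl member, 2.24 Å, and the cyclopropyl member, 2.25 Å, and the isopropyl member, 2.25 Å, about the same; the 2-fluorophenyl member, 2.29 Å. The other new bond needs the same check. The optimised structures have an O1-C4 distance of 2.39 Å at the transition state of the trifluoromethyl member and an O1-C4 distance of 2.23 Å at the transition state of the 2-fluorophenyl member for the two groups holding fluorine. The groups of carbon and hydrogen alone come with an O1-C4 distance of 2.28 Å at the transition state of the ethyl member, an O1-C4 distance of 2.26 Å at the transition state of the isopropyl member and an O1-C4 distance of 2.30 Å at the transition state of the cyclopropyl member.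

Distances leave a further question open, and it needs a definition: by bond order is meant the Wiberg bond order in the IAO basis, at B3LYP-D3(BJ)/def2-SVP. How far have the new bonds come at the saddle point? The transition state is early in all five members, and the two forming bonds have made 19% of their change in bond order on average at the transition state of the trifluoromethyl member. For comparison, the two forming bonds have made 20% of their change in bond order on average at the transition state of the 2-fluorophenyl member.

Is that change shared evenly between the two new bonds? C3-C9 and O1-C4 are about equally far along at the transition state of the trifluoromethyl member. The same question put to the fluorinated aryl case brings this: C3-C9 and O1-C4 are about equally far along at the transition state of the 2-fluorophenyl member. One number per member can test this. The two groups holding fluorine show a synchronicity of 0.88 at the transition state of the trifluoromethyl member and a synchronicity of 0.96 at the transition state of the 2-fluorophenyl member. The remaining three show a synchronicity of 0.92 at the transition state of the ethyl member, a synchronicity of 0.93 at the transition state of the isopropyl member and a synchronicity of 0.92 at the transition state of the cyclopropyl member.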